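Read from the left of `CS[C:9](=[S:3])[O:5][CH2:1][CH2:6]C=O>>CS[C:9]([SH:3])=[O:5].O=C[CH:6]=[CH2:1]`, the reactant carries three groups on C9: the doubly bonded sulfur S3, a methylthio group and the oxygen O5. O5 is joined to C1, a methylene carbon. C1 is joined to C6, a second methylene carbon. C6 bears a formyl group and two hydrogens, and one of these hydrogens is H6. The reactant is a single open chain with no ring as drawn, and it has a sulfur atom at one end of the reacting part and an aldehyde at the other.

As drawn, from left to right, this step is a Chugaev elimination.

Which atoms take part? Six of them lie in one line of bonds, from S3 through C9, O5, C1 and C6 to H6. The two ends of that line are S3 and H6, and these two atoms are not bonded in the reactant. At the saddle point the reacting atoms form a ring of six atoms, and the carbonyl of the formyl group lies s-cis to the forming C6-C1 double bond.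

Which bonds are made and which are lost? H6-S3 forms. H6-C6 breaks, and C1-O5 breaks. Three further bonds change their order as drawn: C6-C1 rises to a double bond, O5-C9 rises to a double bond, and C9-S3 drops to a single bond.

What comes out? The break at C1-O5 cuts the chain, so one molecule gives two. One is `CS[C:9](=[O:5])[SH:3]`, in which C9 keeps its methylthio group and S3 now bears the former H6. The other is `[CH2:1]=[CH:6]C=O`, in which C6 keeps its formyl group and C1 is the methylene end of the new double bond.

Both barriers count from the reactant at its lowest located minimum, at B3LYP-D3(BJ)/def2-SVP, with geometries and harmonic frequencies of that level, as an ideal gas at 298.15 K and 1 atm; in this class one molecule passes through the saddle point. Added here are the changes in zero-point energy and thermal enthalpy and the entropy term, which is minus the temperature times the change in entropy. 35.1 kcal/mol in electronic energy, 29.9 kcal/mol in free energy: a correction of -5.2 kcal/mol. By itself the entropy term is -0.3 kcal/mol: on one molecule's way to the saddle point, translation and nearly all rotation stay as they were. Four in five of 109 counted reactions of the class show a correction from -5.9 kcal/mol to -3.2 kcal/mol, median -4.8 kcal/mol; here it lies inside that range. Among these reactions a correction of -4.8 kcal/mol brought the electronic barrier to the one in free energy, within a margin of 1.6 kcal/mol, in at least four cases in five. For this reaction the median correction gives 30.3 kcal/mol, the computed barrier 29.9 kcal/mol: a gap of 0.4 kcal/mol, inside the margin.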